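`COc1cccc[c:7]1[O:2][C:3](SC)=[S:4]>>COc1cccc[c:7]1[S:4][C:3](SC)=[O:2]`

`CS[C:3](=[S:4])[O:2][c:7]1ccccc1C1OCCO1>>CS[C:3]([S:4][c:7]1ccccc1C1OCCO1)=[O:2]`

Read from left to right, both reactions drawn here are of one class: each is a 1,3 shift of an aryl group from oxygen to sulfur in O-aryl thiono compounds.

What stays the same in the methoxy member and the 1,3-dioxolan-2-yl member is the reacting core. Each reactant carries a benzene ring whose carbon C7 is bonded to the oxygen O2. O2 is bonded in turn to C3, and C3 carries a double bond to the sulfur S4 and a single bond to a methylsulfanyl group. In both reactions the bond C7-S4 forms and the bond C7-O2 breaks. As drawn, O2-C3 rises to a double bond and C3-S4 drops to a single bond. The methylsulfanyl group remains on C3.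

The two members differ in one group, which stands on the ring carbon next to C7. It is therefore a neighbour of an atom that gains one bond and loses another, and it is part of neither bond that forms or breaks. In the methoxy member this group is a methoxy group, joined to the benzene ring through its oxygen. In the 1,3-dioxolan-2-yl member it is a saturated five-membered ring of two oxygens and three carbons, joined to the benzene ring through the carbon between the two oxygens. Each product is an isomer of its reactant: C7 is bonded to S4, S4 to C3, and C3 carries a double bond to O2.

The energies at both levels rest on the geometries optimised at B3LYP-D3(BJ)/def2-SVP; either member's barrier starts from the reactant at its lowest located minimum; no lower barrier is named where the two lie within 1.0 kcal/mol; the numbers compared are electronic energies in the gas phase.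

The methoxy member comes to a barrier of 41.5 kcal/mol at B3LYP/def2-SVP, the 1,3-dioxolan-2-yl member to one of 40.4 kcal/mol: the 1,3-dioxolan-2-yl member has the lower barrier, by 1.1 kcal/mol.

At B3LYP-D3(BJ)/def2-SVP the calculation gives 41.5 kcal/mol for the methoxy member and 40.7 kcal/mol for the 1,3-dioxolan-2-yl member; with 0.8 kcal/mol between the two, the barriers are too close to call.

From B3LYP/def2-SVP to B3LYP-D3(BJ)/def2-SVP the methoxy member's barrier moves by 0.0 kcal/mol and the 1,3-dioxolan-2-yl member's by +0.3 kcal/mol: the gap (the 1,3-dioxolan-2-yl member's barrier less the methoxy member's) goes from -1.1 kcal/mol to -0.8 kcal/mol and so moves by 0.3 kcal/mol.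

Across 160 counted pairs of 145 reactions in this class, the same change of level moves a barrier by 0.3 kcal/mol in the median and a pair's gap by 0.1 kcal/mol, sizes without sign; eight of ten gaps move by 0.5 kcal/mol or less; taken over the 48 pairs whose gap is called at B3LYP/def2-SVP: the same order at B3LYP-D3(BJ)/def2-SVP in 39, the other order in none, too close to call in 9; the class's count takes in this pair too.

As for a further pair of this class, the gap at B3LYP-D3(BJ)/def2-SVP is estimated as the gap at B3LYP/def2-SVP, plus or minus 0.5 kcal/mol in eight cases of ten; a barrier by itself moves by 0.3 kcal/mol in the median, at least twice as far as a gap (0.1 kcal/mol); what is counted is what the change of level does to a pair's gap, not the error of either level.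

This pair's gap moves by 0.3 kcal/mol, within the allowance of 0.5 kcal/mol; the pair's order, called at B3LYP/def2-SVP, comes too close to call at B3LYP-D3(BJ)/def2-SVP.

How often such an estimate holds was counted on some computed cases of the class; for further cases it may hold less often.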